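`CC[S:1][O:4][CH2:5][C:8]#[C:3]c1c(F)c(F)c(F)c(F)c1F`

I start with the ring: at the saddle point the reacting atoms S1, O4, C5, C8 and C3 form a ring of five atoms. Here is the step as drawn: `CC[S:1][O:4][CH2:5][C:8]#[C:3]c1c(F)c(F)c(F)c(F)c1F>>CC[S@:1](=[O:4])[C:3](c1c(F)c(F)c(F)c(F)c1F)=[C:8]=[CH2:5]`.

I read the left side. An ethyl group stands on S1, S1 is bonded to O4, O4 to the methylene carbon C5, and C5 to C8. C8 and C3 share a triple bond, and C3 carries the pentafluorophenyl ring. Now the right side. S1 is bonded to C3, so C3-S1 forms. O4 has parted from C5, so C5-O4 breaks. O4-S1 rises to a double bond. C8-C5 rises to a double bond. C3-C8 drops to a double bond.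

The step drawn here, read from left to right, is a [2,3]-sigmatropic rearrangement of a propargylic sulfenate to an allenyl sulfoxide.

I work with one set of geometries. The saddle point and the minima on both sides are optimised at B3LYP-D3(BJ)/def2-SVP, and every other level is a single point on those structures. How high is the barrier at the level of the geometry? What do M06-2X/def2-TZVP and ωB97M-V/def2-TZVP give on the same structures? Where does the reaction energy land at each? How far does each barrier stand from the geometry's own value?

I need a convention before any energy. The setting, unless another is named: electronic energy, B3LYP-D3(BJ)/def2-SVP, the gas phase, with a barrier measured from the reactant at its lowest located minimum.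

The calculation starts me off with a barrier of 21.8 kcal/mol in electronic energy above the reactant at its lowest located minimum at B3LYP-D3(BJ)/def2-SVP in the gas phase. Next on my list stands a barrier of 23.9 kcal/mol in electronic energy above the reactant at its lowest located minimum at M06-2X/def2-TZVP//B3LYP-D3(BJ)/def2-SVP in the gas phase. Then comes a barrier of 22.0 kcal/mol in electronic energy above the reactant at its lowest located minimum at ωB97M-V/def2-TZVP//B3LYP-D3(BJ)/def2-SVP in the gas phase.

Now the reaction energies, in the same order. I write down a reaction energy that comes to 5.7 kcal/mol in electronic energy between the reactant and the product, each at its lowest located minimum at B3LYP-D3(BJ)/def2-SVP in the gas phase. Beside it I note a reaction energy that comes to 0.8 kcal/mol in electronic energy between the reactant and the product, each at its lowest located minimum at M06-2X/def2-TZVP//B3LYP-D3(BJ)/def2-SVP in the gas phase. Then I add a reaction energy that comes to -2.5 kcal/mol in electronic energy between the reactant and the product, each at its lowest located minimum at ωB97M-V/def2-TZVP//B3LYP-D3(BJ)/def2-SVP in the gas phase.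

Now I set each single-point barrier beside the barrier at the level of the geometry. I keep the same order of levels. Going from B3LYP-D3(BJ)/def2-SVP to M06-2X/def2-TZVP//B3LYP-D3(BJ)/def2-SVP, in electronic energy in the gas phase, raises the barrier, counted from the reactant at its lowest located minimum, by 2.1 kcal/mol. Going from B3LYP-D3(BJ)/def2-SVP to ωB97M-V/def2-TZVP//B3LYP-D3(BJ)/def2-SVP, in electronic energy in the gas phase, moves the barrier, counted from the reactant at its lowest located minimum, by 0.2 kcal/mol: the two values count as about the same.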